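Which bonds have to be made and broken in `CC(=O)OC[C:2](=[CH2:6])[CH2:8][N+:3](C)(C)[O-:5]>>CC(=O)OC[C:2]([CH2:6][O:5][N:3](C)C)=[CH2:8]`, and what stands on each side of the arrow?

As drawn, from left to right, this step is a [2,3]-Meisenheimer rearrangement of an allylic amine oxide.

The bond to make is C6-O5, and the bond to break is C8-N3. On the left stands the amine oxide `[CH2:6]=[C:2](COC(C)=O)[CH2:8][N+:3](C)(C)[O-:5]`. N3 carries a formal positive charge and has four partners: two methyl groups, C8 and O5. O5 carries the formal negative charge. C8 is a methylene carbon joined to C2, and C2 is joined by a double bond to C6, a terminal methylene carbon. The third substituent on C2 is a methylene group whose oxygen belongs to an acetate ester.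

On the right stands `[CH2:8]=[C:2](COC(C)=O)[CH2:6][O:5][N:3](C)C`, a neutral molecule with no formal charges. In it O5 is bound to C6 and to N3, and the two methyl groups are the other partners of N3. C6 is a methylene carbon with single bonds to C2 and O5. In the same step C2-C8 rises to a double bond and C6-C2 drops to a single bond. C8 is now the terminal methylene carbon.

The comparison is of electronic energies in the gas phase; reaction energies are differences between the reactant and the product, each at its lowest located minimum; both levels are run on one set of geometries, from B3LYP-D3(BJ)/def2-SVP. This step's reaction energy reads -14.2 kcal/mol at B3LYP-D3(BJ)/def2-SVP and -11.0 kcal/mol at ωB97M-V/def2-TZVP; the shift is +3.2 kcal/mol. Over 91 counted steps of this class, shifts run from +1.3 kcal/mol to +4.1 kcal/mol in eight cases of ten, with a median of +3.3 kcal/mol; this step is among those counted and lies inside that span. Given a further step of the class, the estimate of the reaction energy at ωB97M-V/def2-TZVP is the value at B3LYP-D3(BJ)/def2-SVP plus 3.3 kcal/mol, give or take 2.0 kcal/mol (how far that span reaches from its median); the margin tells how well the one level can stand in for the other in this class, not how accurate either is; a margin of more than half the median (2.0 kcal/mol on 3.3 kcal/mol) leaves the sign of the shift settled in eight cases of ten and its size open between +1.3 kcal/mol and +4.1 kcal/mol: what carries over is which way, not how far. Applied to this step, the rule turns -14.2 kcal/mol into -10.9 kcal/mol (plus 3.3 kcal/mol); at ωB97M-V/def2-TZVP the calculation gives -11.0 kcal/mol; the difference, 0.1 kcal/mol, is inside the margin; without the median shift the two values lie 3.2 kcal/mol apart.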